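Student: When these two molecules meet, how high is the climb to the product?

Tutor: Which atoms have to find each other, and how far have they got at the top of the path? Let us start from the drawing: `COc1ccc([C:2]#[N+:5][N-:6]C)cc1.[CH2:8]=[O:7]>>COc1ccc([C:2]2=[N:5][N:6](C)[CH2:8][O:7]2)cc1`. The step drawn here, read from left to right, is a 1,3-dipolar cycloaddition of a nitrile imine to a carbonyl group. In our case, partner A is `C[N-:6][N+:5]#[C:2]c1ccc(OC)cc1`, which bears C2, N5 and N6, and partner B is `[CH2:8]=[O:7]`, which bears O7 and C8.

Read the two sides against each other. Two bonds form, C2-O7 and N6-C8, and the product holds a five-membered ring of C2, N5, N6, C8 and O7. C2-N5 is drawn triple on the left and double on the right. O7-C8 is drawn double on the left and single on the right. A benzene ring carrying a methoxy group sits on C2, a methyl group sits on N6, and C8 bears two hydrogens. How long are the new bonds at the saddle point? How far have they come? Which partner hands over electrons? What does the bending cost?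

Take the geometry now. The calculation locates a saddle point with a single imaginary frequency of 264i cm-1, and the path has a single stage. There the reacting atoms form a ring of five atoms, with 2.25 Å for C2-O7 and 2.08 Å for N6-C8 at the transition state. For comparison, the optimised structure has C2-O7 at 1.38 Å at the product end of the path and N6-C8 at 1.46 Å.

A word on terms: the bond orders are of Wiberg's kind, in the IAO basis and the charges are IAO charges, at B3LYP-D3(BJ)/def2-SVP. In those terms, C2-O7 stands at 17% of its change in bond order at the transition state, and N6-C8 stands at 33% of its change in bond order. Over the pair, on average the two forming bonds stand at 25% of their change in bond order, and this is an early transition state.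

Which way does the charge go? Partner A has given up 0.23 e of charge at the transition state, and partner B has taken up 0.23 e of charge at the transition state. Atom by atom, O7 starts with a charge of -0.39 e on O7 at the reactant end of the path and stands at a charge of -0.48 e on O7 at the transition state.

Energies come next: energies are given in electronic energy at ωB97M-V/def2-TZVP//B3LYP-D3(BJ)/def2-SVP in the gas phase, unless something else is named, and a barrier is counted from the separated molecules. What does it take to bend each partner into shape? The electronic distortion energy of partner A at B3LYP-D3(BJ)/def2-SVP in the gas phase, 13.9 kcal/mol, is larger than that of partner B, 4.9 kcal/mol. Between the two bent partners the calculation finds an electronic interaction energy of -23.0 kcal/mol between the two distorted partners at the transition state at B3LYP-D3(BJ)/def2-SVP in the gas phase.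

How high is the top of the path, then? The answer is a barrier in electronic energy above the separated molecules at ωB97M-V/def2-TZVP//B3LYP-D3(BJ)/def2-SVP in the gas phase that comes to -1.9 kcal/mol. Beside it stands a barrier in electronic energy above the complex of the two partners at ωB97M-V/def2-TZVP//B3LYP-D3(BJ)/def2-SVP in the gas phase that comes to 4.6 kcal/mol. Counted from the separated molecules this barrier is negative: the two first bind to a complex 6.5 kcal/mol below them, and the saddle point still lies below where they started. And where does the step end? It ends with a -64.9 kcal/mol reaction energy in electronic energy between the separate, relaxed molecules of the two sides at ωB97M-V/def2-TZVP//B3LYP-D3(BJ)/def2-SVP in the gas phase.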